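Read from the drawing, the dipole `[CH2:8]=[N+:2]([O-:9])c1ccccc1` carries a phenyl ring on N2, which stands between the unsubstituted methylene carbon C8 and the formally negative oxygen O9. Its partner `[CH2:1]=[C:3](C#N)C#N` bears two cyano groups on C3, while C1 is a plain methylene end. In the labelled reaction `c1ccc([N+:2](=[CH2:8])[O-:9])cc1.N#C[C:3](C#N)=[CH2:1]>>N#C[C:3]1(C#N)[CH2:8][N:2](c2ccccc2)[O:9][CH2:1]1` the bond C8-C3 forms and the bond O9-C1 forms, C8-N2 drops to a single bond, and C3-C1 drops to a single bond. The reacting atoms form a ring of five atoms at the transition state, and the product `N#CC1(C#N)CON(c2ccccc2)C1` keeps both cyano groups on one ring carbon.

The forecaster reasoned that the two cyano groups would make the alkene a strongly electron-poor partner for an electron-rich dipole. It reasoned that O9 would attack C1 as the site open to a nucleophile, and that the negative charge growing on C3 would be stabilised by both cyano groups. The phenyl group was thought to steady the dipole somewhat, but the cyano groups were expected to outweigh that effect. For the reaction energy, the forecaster argued that two new sigma bonds would replace two pi bonds, and that the quaternary carbon and the lost conjugation with the phenyl ring would take something back.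

A convention is needed at this point: the level is ωB97M-V/def2-TZVP//B3LYP-D3(BJ)/def2-SVP in the gas phase and the energies are given in electronic energy, unless something else is named; a barrier is counted from the separated molecules. For the saddle point the calculation finds a -2.0 kcal/mol barrier in electronic energy above the separated molecules at ωB97M-V/def2-TZVP//B3LYP-D3(BJ)/def2-SVP in the gas phase. The blind forecast of 6.0 kcal/mol for the barrier in electronic energy above the separated molecules at ωB97M-V/def2-TZVP//B3LYP-D3(BJ)/def2-SVP in the gas phase came out 8.0 kcal/mol too high. On the energy of the ring closure as a whole, the blind forecast of -31.0 kcal/mol for the reaction energy in electronic energy between the separate, relaxed molecules of the two sides at ωB97M-V/def2-TZVP//B3LYP-D3(BJ)/def2-SVP in the gas phase came out 3.5 kcal/mol too high.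

The same saddle point can be quoted in other kinds of energy. With the vibrational ground state included, going from electronic energy to electronic energy with zero-point energy at B3LYP-D3(BJ)/def2-SVP in the gas phase raises the barrier, counted from the separated molecules, by 1.6 kcal/mol. The thermal terms lead to a -0.8 kcal/mol barrier in enthalpy above the separated molecules at ωB97M-V/def2-TZVP//B3LYP-D3(BJ)/def2-SVP in the gas phase. The next kind brings the entropy term with it: going from electronic energy to free energy (harmonic, 1 atm) at B3LYP-D3(BJ)/def2-SVP in the gas phase raises the barrier, counted from the separated molecules, by 13.7 kcal/mol. With the low modes handled differently, the optimised structures yield a 12.8 kcal/mol barrier in free energy (low modes after Grimme, 1 atm) above the separated molecules at ωB97M-V/def2-TZVP//B3LYP-D3(BJ)/def2-SVP in the gas phase. The standard state of a free energy for dissolved species is a fixed concentration of one mole per litre for every species, in place of a fixed gas pressure. Quoted for that state, the harmonic treatment gives a 9.8 kcal/mol barrier in free energy (harmonic, 1 M) above the separated molecules at ωB97M-V/def2-TZVP//B3LYP-D3(BJ)/def2-SVP in the gas phase.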